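Which bonds have to be made and broken in `C1CC1[C:9]#[N+:5][O-:4].C[C:8](c1c(F)c(F)c(F)c(F)c1F)=[O:6]>>C[C@@:8]1(c2c(F)c(F)c(F)c(F)c2F)[O:4][N:5]=[C:9](C2CC2)[O:6]1`, and what can I carry from this step to a further one of its kind?

Two bonds have to be made, C9-O6 and O4-C8, and two multiple bonds give up one bond each: C9-N5 drops to a double bond and O6-C8 drops to a single bond. The step drawn here, read from left to right, is a 1,3-dipolar cycloaddition of a nitrile oxide to a carbonyl group. Take the left side one molecule at a time. In the nitrile oxide, C9 carries a cyclopropyl ring and a triple bond to N5; N5 bears a formal positive charge, and O4, bonded to N5, bears a formal negative charge. In the ketone, C8 is the carbonyl carbon, doubly bonded to O6, and its two further substituents are a methyl group and a pentafluorophenyl ring. On the right stands one neutral molecule, built on a five-membered ring of C8, O4, N5, C9 and O6. The new bond C9-O6 joins the nitrile carbon to the former carbonyl oxygen, and the new bond O4-C8 joins the oxide oxygen to the former carbonyl carbon. The formal charges on N5 and O4 are gone from the drawing. C8 now holds four different substituents, namely the methyl group, the pentafluorophenyl ring, O4 and O6, and it is drawn as a stereocentre with one configuration.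

The geometries come from B3LYP-D3(BJ)/def2-SVP and stay the same at both levels; electronic energies in the gas phase are used throughout; by reaction energy is meant the difference between the separate, relaxed molecules of the two sides. This step's reaction energy is -36.8 kcal/mol at M06-2X/def2-TZVP and -39.7 kcal/mol at ωB97M-V/def2-TZVP: a shift of -2.9 kcal/mol. Within the class, over 75 counted steps, the median shift is -2.1 kcal/mol and eight of ten fall between -2.8 kcal/mol and -1.2 kcal/mol; this step, one of those counted, lies under that span. As to a further step of the class, take 2.1 kcal/mol off the value at M06-2X/def2-TZVP, and the result estimates that step's reaction energy at ωB97M-V/def2-TZVP, usually to within 0.9 kcal/mol, that span's farthest reach from its median; what the margin covers is the shift's spread among the counted steps, not the error of either level. Worked on this step, -36.8 kcal/mol less 2.1 kcal/mol makes -38.9 kcal/mol; the calculation at ωB97M-V/def2-TZVP has -39.7 kcal/mol; the two values lie 0.8 kcal/mol apart, inside the margin; taken over unchanged, the value at M06-2X/def2-TZVP would lie 2.9 kcal/mol from the one at ωB97M-V/def2-TZVP; since the margin is the span's longer side, a step beyond the end nearer the median can still lie inside it.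

How often such an estimate holds was counted on some computed cases of the class; for further cases it may hold less often.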